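`Fc1ccc([C@@H:7]2[CH:9]=[CH:5][CH2:1][N:2]=[N:6]2)cc1>>Fc1ccc(/[CH:7]=[CH:9]/[CH:5]=[CH2:1])cc1.[N:2]#[N:6]`

`C[C@H:7]1[CH:9]=[CH:5][CH2:1][N:2]=[N:6]1>>C/[CH:7]=[CH:9]/[CH:5]=[CH2:1].[N:2]#[N:6]`

The pair shown is made of two reactions of a single class: from left to right as drawn, a retro-Diels-Alder loss of dinitrogen from a 3,6-dihydropyridazine to a diene each time.

One group separates these two structures: the 4-fluorophenyl member carries a 4-fluorophenyl ring on C7 where the methyl member carries a methyl group. Each left-hand side is one molecule, a six-membered ring holding two neighbouring nitrogens. Reading round that ring gives C7, C9, C5, C1, N2 and N6, with N6 closing back onto C7; C9-C5 and N2-N6 are drawn as double bonds, C1 is a methylene carbon, and C7 bears a hydrogen and the group. Each right-hand side is two separate molecules: an open-chain diene and dinitrogen. In both members two bonds break, C7-N6 and C1-N2, and the ring is gone. C7-C9 and C5-C1 each rise to a double bond, C9-C5 drops to a single bond, and N2-N6 rises to a triple bond. The diene runs C7, C9, C5, C1, with C1 as its methylene end. The group stands directly on C7 on each side: on the left that carbon is one end of the breaking C7-N6 bond, and on the right it is one end of the new C7-C9 double bond.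

Lower means further towards the negative; at 1.0 kcal/mol or less apart, two reaction energies are too close to call; structures are not part of the comparison: reactants and products are the gas-phase ones in both media; a reaction energy is, for both members, the difference between the separate, relaxed molecules of the two sides, left-hand side subtracted from right-hand side; only the medium changes; the reaction energies stay electronic and at B3LYP-D3(BJ)/def2-SVP. For the reaction energy in the gas phase the calculation returns -37.8 kcal/mol for the 4-fluorophenyl member and -33.0 kcal/mol for the methyl member: a difference of 4.8 kcal/mol, and the 4-fluorophenyl member lies lower. In a conductor-like polarizable continuum model of acetonitrile, -35.5 kcal/mol is computed as the reaction energy of the 4-fluorophenyl member, -29.8 kcal/mol as that of the methyl member; the 4-fluorophenyl member's reaction energy is the lower of the two, by 5.7 kcal/mol. Run the methyl member's reaction forwards and the 4-fluorophenyl member's backwards, on paper: the energy of that exchange is the methyl member's reaction energy less the 4-fluorophenyl member's. The step from the gas phase to the conductor-like model of acetonitrile changes the reaction energy of the 4-fluorophenyl member by +2.3 kcal/mol and that of the methyl member by +3.2 kcal/mol; the difference between the two changes by 0.9 kcal/mol, from +4.8 kcal/mol to +5.7 kcal/mol. Within the class (315 counted pairs from 253 reactions), signs aside, the median is 3.2 kcal/mol for a reaction energy's shift and 0.4 kcal/mol for a difference's change, and 0.8 kcal/mol bounds the change in eight pairs out of ten; a lower member is named in the gas phase in 240 pairs; in the conductor-like model of acetonitrile that member stays lower in 221, gives way in 1, and the call is too close in 18; that count includes this pair. Looking ahead to the next pair of this class, no correction is applied: the difference in the gas phase is taken over in the conductor-like model of acetonitrile, and eight times out of ten that misses by 0.8 kcal/mol or less; the lower member stays the lower in 221 of 240 pairs that can be ranked; for a single reaction energy the median shift is 3.2 kcal/mol, two times the difference's 0.4 kcal/mol or more; the accuracy of the continuum model is not what these counts test. This pair: a change of 0.9 kcal/mol in the difference, outside the 0.8 kcal/mol that covers eight pairs in ten; the ranking is the same both times: the 4-fluorophenyl member lies lower in the gas phase and in the conductor-like model of acetonitrile.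

How often such an estimate holds was counted on some computed cases of the class; for further cases it may hold less often.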